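On seeing the two structures, the forecaster thought of a ring closure in a single event. Before that reasoning is retold, the names need fixing: partner A is `[CH2:6]=[CH:9]/[CH:3]=[CH:1]\C#N`, which bears C1, C3, C6 and C9, and partner B is `[CH2:5]=[CH:7]C=O`, which bears C5 and C7. As drawn, `N#C/[CH:1]=[CH:3]\[CH:9]=[CH2:6]` is a four-carbon chain running C1, C3, C9, C6, with a cyano group on C1. The other molecule, `O=C[CH:7]=[CH2:5]`, has a formyl group on C7 and nothing but hydrogens on C5. In the product `N#C[C@@H:1]1[CH:3]=[CH:9][CH2:6][C@H:7](C=O)[CH2:5]1` two new bonds stand, C6-C7 and C1-C5, and they close a six-membered ring. The double bond of that ring lies between C3 and C9.

The forecaster reasoned that both molecules carry a group that pulls electrons, and that such a pair should react sluggishly. It reasoned further that this way of joining the ends should be the poorer regiochemical choice, so that the barrier would carry an extra cost. The exo arrangement, with the formyl group s-cis to the C7-C5 double bond, was expected to add something again. From these three points the forecaster concluded that the climb should exceed that of a plain diene with the same enal.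

For the geometry, the forecaster argued that each new bond contains exactly one substituted carbon, so that the two pulls should roughly cancel. It expected a saddle point with both distances in the ordinary range for a ring closure of this kind. The forecaster thought that the cyano group would restrain C1 harder than the formyl group restrains C7, so that C1-C5 should be the slightly longer contact. With such distances, the forecaster pictured a saddle point lying centrally between the two ends of the path.

Now to what the calculation has. The reacting atoms make a ring of six atoms at the saddle point, in the exo shape with the formyl group s-cis to C7-C5, and along the path the bonds change in one stage. The optimised structure shows C6-C7 at 2.36 Å at the transition state, and at the far end of the path it settles to C6-C7 at 1.55 Å at the product end of the path. For this contact, the blind forecast of 2.21 Å for C6-C7 at the transition state was 0.15 Å too short, which counts as a hit. The second contact comes out as C1-C5 at 2.20 Å. The forecast of 2.30 Å for C1-C5 was 0.10 Å too long, which counts as a hit. But the guess that C1-C5 would be the longer contact does not hold: it is the shorter one.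

Distances alone do not tell how much bonding there is, and for that a convention is needed: the charges are IAO charges and the bond orders are of Wiberg's kind, in the IAO basis, at B3LYP-D3(BJ)/def2-SVP. By that count C6-C7 stands at 31% of its change in bond order at the transition state, and C1-C5 stands at 39% of its change in bond order. Across the pair, the two forming bonds have made 35% of their change in bond order on average. The old double bonds C1-C3, C6-C9 and C7-C5, which end as single bonds, can be read the same way: the calculation has a C6-C9 bond order of 1.51 and a C7-C5 bond order of 1.47, while the link that becomes the ring double bond shows a C9-C3 bond order of 1.41. On where the saddle point lies along the path, the blind forecast that the transition state would be central does not hold: the saddle point is early.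

What remains is the height of the climb, and the convention comes with it: unless something else is named, an energy here is an electronic energy at PBE0-D3(BJ)/def2-SVP on geometries from B3LYP-D3(BJ)/def2-SVP in the gas phase, and a barrier is counted from the separated molecules. At the level used for the geometry, the cost can be split into what each molecule pays to bend into shape and what the two get back from each other: the 21.5 kcal/mol of electronic energy to distort partner A, the 9.5 kcal/mol of electronic energy to distort partner B and the electronic interaction energy of -13.4 kcal/mol between them add up to the barrier of 17.6 kcal/mol in electronic energy above the separated molecules at B3LYP-D3(BJ)/def2-SVP in the gas phase. The ring closure itself comes with a -49.5 kcal/mol reaction energy in electronic energy between the separate, relaxed molecules of the two sides at PBE0-D3(BJ)/def2-SVP//B3LYP-D3(BJ)/def2-SVP in the gas phase. On the same footing the saddle point stands as a 15.9 kcal/mol barrier in electronic energy above the separated molecules at PBE0-D3(BJ)/def2-SVP//B3LYP-D3(BJ)/def2-SVP in the gas phase. Against that number, the blind forecast of 22.0 kcal/mol for the barrier in electronic energy above the separated molecules at PBE0-D3(BJ)/def2-SVP//B3LYP-D3(BJ)/def2-SVP in the gas phase was 6.1 kcal/mol too high. With the geometries unchanged, a better level, ωB97M-V/def2-TZVP, gives this step a barrier of 24.3 kcal/mol and a reaction energy of -41.3 kcal/mol.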